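How high is the barrier of this step, when one saddle point seems to carry several numbers?

Begin with the drawing: `c1ccc2[c:6]([Cl:1])c(-c3cc(-c4ccc(C(F)(F)F)cc4)on3)n(C)c2c1.[O-:3][c:4]1ccc(F)cc1>>n1(C)c([c:6](c2c1cccc2)[O:3][c:4]1ccc(F)cc1)-c1noc(c1)-c1ccc(C(F)(F)F)cc1.[Cl-:1]`. The substrate is an indole with a methyl group on its nitrogen. In it C6 carries Cl1, and the ring carbon next to C6 carries an isoxazole ring, which in turn bears a phenyl ring with a trifluoromethyl group. The other neighbour of C6 is a carbon of the fused benzene ring. In the 4-fluorophenoxide O3 carries the negative charge and sits on C4, and fluorine stands para to it. Across the arrow C6-O3 is a new bond, C6-Cl1 breaks, and chloride is left as the second product. The drawing shows an attack of an anion on an aromatic carbon that bears a halogen.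

So three questions stand open. How high is the saddle point? In which kind of energy is that height given? From which zero is it counted?

One convention comes before any number: values are gas-phase electronic energy, counted from the separated molecules, save where noted. The origin of both geometries and energies is a neural network potential named OrbMol v2.

Take the bare electronic energy first, the plainest kind. Here the calculation shows a barrier that comes to 2.5 kcal/mol above the separate molecules, in electronic energy. The path was followed from one starting conformer.

The next kind available is free energy, and it brings in the soft vibrations. The treatment of low modes after Grimme gives each vibration an entropy between that of a harmonic oscillator and that of a free rotor, the softer the vibration the closer to the rotor, while zero-point energy and enthalpy stay harmonic. The barrier counted from the separated molecules rises by 13.4 kcal/mol once free energy (low modes after Grimme, 1 atm and 298 K) is used instead of electronic energy. The free-energy figure for the saddle point is a barrier that comes to 15.9 kcal/mol above the separate molecules, in free energy.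

Now the zero of the count. Two partners offer two of them: the molecules kept apart, and the two joined in one minimum. Taking the second zero, the calculation arrives at a barrier that comes to 29.9 kcal/mol above the partners' complex, in electronic energy. The electronic barrier is 27.4 kcal/mol higher from the partners' complex than from the isolated molecules. The free-energy figure on that zero is a barrier that comes to 28.7 kcal/mol above the complex of both partners, in free energy.

Where does the step lead? This step has a reaction energy that comes to -17.1 kcal/mol from the first minimum to the last, with the products still together as one complex (a count from the complex of the reactants, not from the isolated molecules), in electronic energy. The potential approximates ωB97M-V/def2-TZVPD. The energy of the saddle point was lowered by three tenths of a kcal/mol, a correction fitted to DFT on like steps.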